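`Br[C:3]#[N+:7][O-:5].CO/[CH:9]=[CH:4]\C`

The bonds of this reaction change in a ring of five atoms, which runs C3, N7, O5, C9, C4 and back to C3. Three of these atoms, C3, N7 and O5, belong to `[O-:5][N+:7]#[C:3]Br`, and the other two, C4 and C9, belong to `C/[CH:4]=[CH:9]\OC`. The bromine-bearing molecule is an unbranched chain of four atoms: bromine is bonded to C3, C3 is joined to N7 by a triple bond, and N7 is joined to O5 by a single bond. N7 carries a formal positive charge and O5 a formal negative charge, so the molecule as a whole is neutral. The other molecule is an alkene with its double bond between C4 and C9. C9 bears one hydrogen and a methoxy group, attached through the methoxy oxygen, which lies outside the ring of reacting atoms. C4 bears one hydrogen and a methyl group. The methoxy and methyl groups are drawn on the same side of the double bond.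

The two ends of the C3-N7-O5 unit attach to the two ends of the double bond in one step. C3-C4 forms as a new bond, and O5-C9 forms as a new bond. C3-N7 drops to a double bond, and C4-C9 drops to a single bond. O5-N7 is drawn as a single bond on both sides of the reaction, and the formal charges on N7 and O5 are gone in the product `CO[C@@H:9]1[O:5][N:7]=[C:3](Br)[C@@H:4]1C`. This product is a neutral ring of five atoms, with three carbons and with O5 and N7 adjacent. The bromine stays on C3, which is now a ring carbon with a double bond to N7. The methyl group stays on C4, which also keeps its hydrogen and is bonded to C3 and C9. The methoxy group stays on C9, which is bonded to O5 and C4, so that C9 carries two oxygens. C4 and C9 are both drawn as stereocentres.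

43 reactions that we have computed ourselves make up a card of this reaction's class: each, as drawn, a 1,3-dipolar cycloaddition of a nitrile oxide to an alkene, each with a path that joins its two ends; all of them pair a nitrile oxide with a (Z)-1,2-disubstituted alkene, and vary in the group on the nitrile oxide's carbon and in the (Z) group across the double bond from the methyl group. The level is ωB97M-V/def2-TZVP//B3LYP-D3(BJ)/def2-SVP in the gas phase, the energies are electronic, and a barrier counts from the separated molecules. On the card the middle eight tenths of the barriers run from 7.0 kcal/mol to 14.9 kcal/mol, around a median of 10.3 kcal/mol. How far such an estimate carries, the members show: left out in turn and given the median of the others, they are missed by 2.7 kcal/mol on the mean; for 37% of them the estimate lies within two kcal/mol. This reaction's own estimate, made without it, is 10.3 kcal/mol. The calculation gives a barrier of 8.0 kcal/mol. That lies inside the span of the card's middle eight tenths. The estimate missed by 2.3 kcal/mol, too high; that is about as large as the card's mean error of 2.7 kcal/mol. At the saddle point, for C3-C4 eight of ten of the card's reactions have 2.18 Å to 2.34 Å, the card estimates 2.24 Å, and the calculation gives 2.30 Å; for O5-C9 eight of ten of the card's reactions have 2.32 Å to 2.65 Å, the card estimates 2.47 Å, and the calculation gives 2.63 Å. The saddle point is early, judged by how far the bond changes have come.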